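`[Pd+:4]<-1<-2(<-[CH2:5]=[CH2:1]2)([c:6]2cc(c(cc2)C#N)CN(C)C2CCN(CCC(C)C)CC2)<-[P:3](c2c(cccc2)[P:2]1(C)C)(C)C`

On both sides of the step the ring that holds C6 keeps its cyano group and its aminomethyl arm, whose piperidine nitrogen carries an isopentyl chain, and P2 and P3 stay on Pd4 in a five-membered chelate ring. The step reads: `[Pd+:4]<-1<-2(<-[CH2:5]=[CH2:1]2)([c:6]2cc(c(cc2)C#N)CN(C)C2CCN(CCC(C)C)CC2)<-[P:3](c2c(cccc2)[P:2]1(C)C)(C)C>>[Pd+:4]1<-2<-3(<-[P:2](C)(C)c4ccccc4[P:3]3(C)C)<-[cH]3[c:6]2([CH2:5][CH2:1]1)cc(CN(C1CCN(CCC(C)C)CC1)C)c(c3)C#N`. The drawing shows an insertion of an alkene into a bond between cationic palladium and an aryl carbon. In the drawing C6-C5 forms while Pd4-C5 breaks and Pd4-C6 loosens. Arrows mark atoms through which ligands lend electrons to the metal, and neighbouring carbons with arrows are held side-on as one unit. In the starting complex Pd4 carries bis(dimethylphosphino)benzene, together with the aryl carbon C6 and the alkene carbons C1 and C5, held side-on. The origin of energies and coordinates is OrbMol v2, a neural network potential. The complex is a singly charged cation, computed without a counterion. On Pd4, C6 lies opposite P2 at the start and C1 opposite P3 at the end, and no rearranged form was calculated. At the start the alkene already lies in the plane of the other ligands, and the cost of turning it from an upright form is not counted. Only this step of the cycle was computed. At the end the ring that moved is held side-on by Pd4, through C6 and a neighbouring carbon, drawn as two arrows. At the end C1 sits on Pd4 as an alkyl carbon, linked through C5 to C6.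

The forecaster was given the drawing, the kind of step, the method and a note on the starting form, and no number. The forecaster took the compact chelate, with methyl groups on phosphorus, to add little steric pressure and to hold the aryl and the alkene cis and together on the metal. It counted the rotation of the alkene as already paid in the starting form, and it took the phosphorus opposite C6 to weaken the metal-aryl bond, both of which argued for easier migration. It judged that the para cyano group made the aryl a poorer migrating carbon, but that the cationic metal made the alkene electrophilic enough to keep that effect modest, and it treated the aminomethyl arm as a remote spectator. On these grounds the forecaster expected a moderate barrier. It then weighed the new carbon-carbon sigma bond against the lost alkene donation and the swap of an aryl-metal bond for a weaker alkyl-metal bond, and it judged the step downhill, helped by the side-on hold of the ipso and ortho carbons at the vacant site of a bare cation. For the saddle point it pictured an ordinary cyclic arrangement, with the bond from C6 to C5 well advanced and Pd4-C6 stretched only a little, as C6 stayed bridged between the metal and C5.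

At the outset C6-C5 is 2.71 Å, at the top 2.04 Å, at the finish 1.51 Å, and the guess for C6-C5 at the saddle, 2.02 Å, turned out 0.02 Å too short. At the outset Pd4-C6 is 2.07 Å, at the top 2.16 Å, and for Pd4-C6 in the transition structure the forecast was 2.11 Å, 0.05 Å too short. Pd4-C5 is 2.34 Å at the outset, 2.32 Å at the top and 2.82 Å at the finish. At the outset C1-C5 is 1.36 Å, at the top 1.42 Å, at the finish 1.53 Å. At the top Pd4-C1 is 2.11 Å, at the finish 2.07 Å. Pd4-P2 is 2.35 Å at the outset, 2.28 Å at the top and 2.22 Å at the finish, while at the outset Pd4-P3 is 2.26 Å, at the top 2.33 Å, at the finish 2.37 Å. OrbMol v2 was fitted to ωB97M-V/def2-TZVPD, and a small network taught at that level on similar steps corrected its electronic energies. The angle P2-Pd4-P3 moves from 85° through 84° at the top to 87°. The zero is the first minimum, with gas-phase electronic energy. The path passes through a saddle point 11.9 kcal/mol above the start. The path began from a single initial conformer. For the barrier the forecast came to 14.0 kcal/mol, 2.1 kcal/mol too high. The second minimum sits 17.9 kcal/mol below the first. The profile gives 29.8 kcal/mol for the reverse step. The guess for the end minus the start, -15.0 kcal/mol, ended up 2.9 kcal/mol too high.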